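The 3-cyanophenyl member: `N#Cc1cccc(-c2ccccc2[C:8]2=[CH:1][C:9](=[O:7])[C:6](=[O:5])[O:2]2)c1>>N#Cc1cccc(-c2ccccc2[C:8]([CH:1]=[C:9]=[O:7])=[O:2])c1.[C-:6]#[O+:5]`. The 1,3-dioxolan-2-yl member: `c1ccc([C:8]2=[CH:1][C:9](=[O:7])[C:6](=[O:5])[O:2]2)c(C2OCCO2)c1>>c1ccc([C:8]([CH:1]=[C:9]=[O:7])=[O:2])c(C2OCCO2)c1.[C-:6]#[O+:5]`.

Each of the two reactions drawn here, read from left to right, is a loss of carbon monoxide from a furan-2,3-dione to an alpha-oxoketene.

The single change between the two structures is one substituent on a benzene ring: a 3-cyanophenyl group in the 3-cyanophenyl member, a 1,3-dioxolan-2-yl group in the 1,3-dioxolan-2-yl member. The 1,3-dioxolan-2-yl group is a saturated ring of five atoms, attached through the carbon that lies between its two oxygen atoms. Each reactant also holds a five-membered ring with two adjacent carbonyl groups. In that ring C8 is double-bonded to C1, C1 carries one hydrogen and is bonded to C9, C9 bears the carbonyl oxygen O7, C6 bears the carbonyl oxygen O5, and O2 links C6 back to C8. C8 also carries the benzene ring, and the changed group stands on the neighbouring ring carbon, ortho to C8. It sits on no reacting atom and on no atom next to one: the first atom of the group lies three bonds from C8. In both reactions O2-C6 breaks and C6-C9 breaks. C6 and O5 leave as carbon monoxide, the second product. O2-C8 rises to a double bond, C1-C8 drops to a single bond, C9-C1 rises to a double bond, and C6-O5 rises to a triple bond. The other product is the open-chain alpha-oxoketene, in which C8 is a ketone carbon bearing O2, and C1, C9 and O7 make up a ketene unit. The changed group stays on the benzene ring of this product.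

Both media are asked on one set of geometries, optimised in the gas phase; no lower barrier is named where the two lie within 1.0 kcal/mol; the kind of energy and the level stay the same throughout: electronic energy, at B3LYP-D3(BJ)/def2-SVP; either member's barrier starts from the reactant at its lowest located minimum. The 3-cyanophenyl member's barrier stands at 28.6 kcal/mol and the 1,3-dioxolan-2-yl member's at 29.9 kcal/mol in the gas phase; the gap is 1.3 kcal/mol, and the lower barrier is the 3-cyanophenyl member's. The 3-cyanophenyl member comes to a barrier of 30.1 kcal/mol in a conductor-like polarizable continuum model of toluene, the 1,3-dioxolan-2-yl member to one of 31.4 kcal/mol; the gap is 1.3 kcal/mol, and the lower barrier is the 3-cyanophenyl member's. The 3-cyanophenyl member's barrier moves by +1.5 kcal/mol from the gas phase to the conductor-like model of toluene, the 1,3-dioxolan-2-yl member's by +1.5 kcal/mol: taken as the 1,3-dioxolan-2-yl member's barrier less the 3-cyanophenyl member's, the gap is +1.3 kcal/mol before the change and after, no move to the tenth. Among 345 counted pairs that 238 reactions of the class form, a single barrier moves by a median of 1.6 kcal/mol, the gap of a pair by a median of 0.2 kcal/mol, signs left aside; eight of ten gaps keep within 0.5 kcal/mol; among the 196 pairs with a called gap in the gas phase the order is the same in the conductor-like model of toluene for 185, the other way round for none and too close to call for 11; the count holds this pair too. When a further pair of the class is taken up, the gap in the conductor-like model of toluene is usually found within 0.5 kcal/mol of the gap in the gas phase; a single barrier is another matter: its median move, 1.6 kcal/mol, is at least twice the gap's, 0.2 kcal/mol; these numbers are on the change of medium alone, not on how true the continuum model is. This pair's own move of the gap, 0.0 kcal/mol, lies within the 0.5 kcal/mol of eight in ten; and the order stands: the lower barrier is the 3-cyanophenyl member's in the gas phase and in the conductor-like model of toluene.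

How often such an estimate holds was counted on some computed cases of the class; for further cases it may hold less often.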